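`CC[N+:6](=[CH2:7])[O-:8].N#C/[CH:2]=[CH:5]\C#N`

This case concerns five cycloadditions in which only the group on nitrogen N6 of the nitrone changes. N6 is bonded to the methylene carbon C7 and to the oxygen O8; it carries a formal positive charge and O8 a formal negative one. The alkene partner stays the same throughout, with one cyano group on C2 and one on C5. The ethyl member can stand as the model: `CC[N+:6](=[CH2:7])[O-:8].N#C/[CH:2]=[CH:5]\C#N>>CC[N:6]1[CH2:7][C@H:2](C#N)[C@H:5](C#N)[O:8]1`. Two bonds form in every member, C7-C2 and O8-C5. C7-N6 and C2-C5, both drawn double in the reactants, each drops to a single bond. The reacting atoms make up a ring of five atoms at the transition state: C7, C2, C5, O8 and N6.

What differs sits on N6 itself, one atom away from both C7 and O8, and neither C2 nor C5 carries it. Four of the five groups reach N6 through a carbon that bears no double bond. In `[CH2:7]=[N+:6]([O-:8])CC` that carbon begins a plain two-carbon chain, and in `[CH2:7]=[N+:6]([O-:8])C1CC1` it belongs to a three-membered ring. In `C=CC[N+:6](=[CH2:7])[O-:8]` the attached methylene carbon leads on to a carbon-carbon double bond, and in `[CH2:7]=[N+:6]([O-:8])CC(=O)OC` it leads on to an ester group. The fifth nitrone, `[CH2:7]=[N+:6]([O-:8])c1ccccc1`, joins N6 directly to a carbon of a benzene ring.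

The forecaster reasoned that the two cyano groups would make the alkene strongly electron-poor. The forecaster reasoned that the barrier would then depend mainly on how high the filled orbital of the nitrone would lie. It argued that a group feeding density into C7, N6 and O8 would lower the barrier, and that a group withdrawing density or tying the dipole up in conjugation would raise it. The forecaster expected that the cyclopropyl member would have the lowest barrier because cyclopropyl should be a compact and strong donor. The ethyl member should come next as a plain alkyl donor. The allyl member should stand marginally above ethyl because its double bond was expected to pull a little density back. The forecaster reasoned that the ester group of the (methoxycarbonyl)methyl member would withdraw density inductively and offer no conjugation in return, which should put that member clearly higher. The forecaster judged that the phenyl member would have the highest barrier of the five. It reasoned that the ring would conjugate with the dipole in the reactant, that this conjugation would be largely given up at the transition state, and that the ring would also withdraw some density relative to alkyl.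

The setting, unless another is named: electronic energy, ωB97M-V/def2-TZVP//B3LYP-D3(BJ)/def2-SVP, the gas phase, with a barrier measured from the separated molecules.

Now the barriers. The blind forecast that the barriers would rise in the order the cyclopropyl member, the ethyl member, the allyl member, the (methoxycarbonyl)methyl member and the phenyl member does not hold: in rising order of the barrier in electronic energy above the separated molecules at ωB97M-V/def2-TZVP//B3LYP-D3(BJ)/def2-SVP in the gas phase: the allyl member, 3.1 kcal/mol, and the (methoxycarbonyl)methyl member, 3.2 kcal/mol, and the phenyl member, 3.4 kcal/mol, about the same; the ethyl member, 4.7 kcal/mol; the cyclopropyl member, 6.3 kcal/mol. The five barriers span a range of 3.2 kcal/mol between the lowest and the highest value of the barrier in electronic energy above the separated molecules at ωB97M-V/def2-TZVP//B3LYP-D3(BJ)/def2-SVP in the gas phase in the series.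

The reaction energies come next. For the ethyl group on N6 the calculation gives a reaction energy for the ethyl member of -30.4 kcal/mol in electronic energy between the separate, relaxed molecules of the two sides at ωB97M-V/def2-TZVP//B3LYP-D3(BJ)/def2-SVP in the gas phase. The three-membered ring on N6 goes with a reaction energy for the cyclopropyl member of -31.6 kcal/mol in electronic energy between the separate, relaxed molecules of the two sides at ωB97M-V/def2-TZVP//B3LYP-D3(BJ)/def2-SVP in the gas phase. With the ester group in place, ring closure carries a reaction energy for the (methoxycarbonyl)methyl member of -34.6 kcal/mol in electronic energy between the separate, relaxed molecules of the two sides at ωB97M-V/def2-TZVP//B3LYP-D3(BJ)/def2-SVP in the gas phase. The benzene ring on N6 brings a reaction energy for the phenyl member of -33.2 kcal/mol in electronic energy between the separate, relaxed molecules of the two sides at ωB97M-V/def2-TZVP//B3LYP-D3(BJ)/def2-SVP in the gas phase. The series is completed by a reaction energy for the allyl member of -32.5 kcal/mol in electronic energy between the separate, relaxed molecules of the two sides at ωB97M-V/def2-TZVP//B3LYP-D3(BJ)/def2-SVP in the gas phase.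

Does the reaction energy go along with the barrier here?

Among the five members, in five of the six pairs that differ in both, the lower barrier in electronic energy above the separated molecules at ωB97M-V/def2-TZVP//B3LYP-D3(BJ)/def2-SVP in the gas phase goes with the lower reaction energy between the separate, relaxed molecules of the two sides, in the other one with the higher; in one further pair the barrier differs though the reaction energy does not.

Next come the two forming bonds at the transition state. By bond order is meant the Wiberg bond order in the IAO basis, by charge the IAO charge, at B3LYP-D3(BJ)/def2-SVP. Starting with the carbon-carbon bond, in rising order of the length of C7-C2 at the transition state: the cyclopropyl member, 2.01 Å; the ethyl member, 2.09 Å, and the phenyl member, 2.09 Å, and the allyl member, 2.10 Å, and the (methoxycarbonyl)methyl member, 2.12 Å, about the same. For the carbon-oxygen bond the optimised structures give O8-C5 measuring 2.02 Å at the transition state of the ethyl member, O8-C5 measuring 2.02 Å at the transition state of the allyl member and O8-C5 measuring 2.05 Å at the transition state of the (methoxycarbonyl)methyl member. The remaining two structures have O8-C5 measuring 2.09 Å at the transition state of the phenyl member and O8-C5 measuring 2.12 Å at the transition state of the cyclopropyl member. One member can be singled out on this point: at the transition state of the cyclopropyl member, O8-C5 is less advanced than C7-C2.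

What of the place of each saddle point on the path? In the calculation, the transition state of the ethyl member is central, and the transition state of the cyclopropyl member is central. The transition state of the allyl member is central, and the transition state of the (methoxycarbonyl)methyl member is central. The transition state of the phenyl member is early.

The charges on the two alkene carbons can be set side by side in the same way. The cyclopropyl structure has a charge of -0.18 e on C2 at the transition state of the cyclopropyl member and a charge of -0.13 e on C5. The phenyl structure carries a charge of -0.19 e on C2 at the transition state of the phenyl member and a charge of -0.11 e on C5. In the ethyl structure the calculation finds a charge of -0.21 e on C2 at the transition state of the ethyl member and a charge of -0.10 e on C5. The allyl structure has a charge of -0.21 e on C2 at the transition state of the allyl member and a charge of -0.10 e on C5. The ester-bearing structure closes the comparison with a charge of -0.21 e on C2 at the transition state of the (methoxycarbonyl)methyl member and a charge of -0.10 e on C5.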